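The bonds to keep track of, in `CC(=O)[N-:5][N+:4](C)=[CH2:3].C/[CH:7]=[CH:9]/C#N>>CC(=O)[N:5]1[N:4](C)[CH2:3][C@@H:7](C)[C@@H:9]1C#N`, are C3-C7 and N5-C9, which are new, and C3-N4 and C7-C9, which both start as double bonds. As drawn, from left to right, this step is a 1,3-dipolar cycloaddition of an azomethine imine to an alkene.

Now the partners, atom by atom. The azomethine imine is `CC(=O)[N-:5][N+:4](C)=[CH2:3]`. Its reacting chain runs C3, N4, N5, three atoms in a row. C3 is a methylene end, carrying two hydrogens, and it is double-bonded to N4. N4 carries the formal plus charge and a methyl group. N5 carries the formal minus charge and an acetyl group, which puts a carbonyl carbon directly on that reacting nitrogen.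

The alkene is `C/[CH:7]=[CH:9]/C#N`, with a trans double bond as drawn between C7 and C9. C7 carries a methyl group and one hydrogen. C9 carries a cyano group and one hydrogen. Each alkene carbon has exactly one substituent, and the two substituents differ.

Reading the labels forward gives the connections. Two bonds form: C3-C7 joins the methylene end to the carbon with the methyl group, and N5-C9 joins the nitrogen with the acetyl group to the carbon with the cyano group. C3-N4 drops to a single bond. C7-C9 drops to a single bond. Both of these stay in the product as single bonds, and N4 and N5 stay attached to each other throughout.

The product is `CC(=O)[N:5]1[N:4](C)[CH2:3][C@@H:7](C)[C@@H:9]1C#N`. Its ring has five members, in the order N5, N4, C3, C7, C9, with the two nitrogens adjacent. Both formal charges are gone, and the product is drawn as a neutral molecule with no charged atom. N5 keeps its acetyl group and is now bonded to three heavy atoms: N4, C9 and the carbonyl carbon. N4 keeps its methyl group and is bonded to N5, C3 and that methyl carbon. C3 is now a ring methylene. C7 carries the methyl group, C9 carries the cyano group, and both are stereocentres as drawn. The transition state on this path is the exo one.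

A bond's progress is the share made of its change in Wiberg bond order from end to end of the path; the energies, electronic, in the gas phase, at B3LYP-D3(BJ)/def2-SVP, count from the complex of the two partners. This step's barrier is 12.8 kcal/mol and its reaction energy -27.8 kcal/mol. At the saddle point C3-C7 measures 2.13 Å (bond order 0.41) and N5-C9 measures 2.35 Å (bond order 0.24). 33%: so far, on the mean, the two forming bonds have come at the saddle point; over 120 steps of the class, computed alike, the median is 31%, and the middle eight tenths run from 27% to 34%: this step lies at the upper edge of that span, within a point of its end. Halved at the median of their reaction energies, -37.5 kcal/mol, these steps show a median of 31% at the saddle points of the more downhill half and of 32% in the other half: within a point of each other: in this class the two halves do not part; this step is of the less downhill half. Its class beside two others computed alike, in the order of their median reaction energies; each gives that median and the median of how far the bonds have come at the saddle points: this step's class, 120 steps: -37.5 kcal/mol, 31%; a rearrangement of an isocyanide to a nitrile, 195 steps: -19.3 kcal/mol, 61%; a Chugaev elimination, 42 steps: +2.6 kcal/mol, 45%. Eight of ten or more of the steps of this step's class keep within 4 points of its median; allow for as much on a next step of the class.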